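The question is how high the barrier of the step `C/[C:3](=[CH:9]/[C:7](C(F)(F)F)=[O:2])[O:4][C:1](=O)c1ncco1>>C[C:3](/[CH:9]=[C:7](/C(F)(F)F)[O:2][C:1](=O)c1ncco1)=[O:4]` stands and what its transition state looks like.

The forecaster could see the two structures, the bonds that change, the level of theory and the medium; it could see no number of the calculation.

The step drawn here, read from left to right, is a 1,5-shift of an acyl group between the two oxygens of an enol ester of a 1,3-dicarbonyl compound.

In the reactant, the carbonyl carbon C1 of the ester carries the oxazole ring and is bonded to the enol oxygen O4. O4 stands on C3, which bears the methyl group and is joined by a double bond to C9. C9 is joined to C7, and C7 carries the trifluoromethyl group and the ketone oxygen O2. In the product, C1 is bonded to O2, and the ketone stands at the carbon with the methyl group. The new bond is O2-C1, and O4-C1 breaks. Along the chain between the two oxygens, as drawn, C3-O4 rises to a double bond and C7-C9 rises to a double bond, while O2-C7 drops to a single bond and C9-C3 drops to a single bond.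

From these structures the forecaster reasoned that C1 would be partially bonded to both oxygens at the transition state. It reasoned that the trifluoromethyl group on C7 would draw electron density from O2. That should make O2 a poor nucleophile toward C1 and should raise the barrier. It argued that the oxazole ring should make the ester carbonyl more electrophilic. That should help the addition of O2. The forecaster judged that a concerted step without any external base would have a barrier set by these two opposing effects. For the transition state the forecaster expected two partial bonds of similar length. It expected the bond to O4 to be slightly shorter than the bond to O2 because O2 should be the weaker donor. It concluded that the transition state should be central.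

The answer begins with the energies. The level is ωB97M-V/def2-TZVP//B3LYP-D3(BJ)/def2-SVP in the gas phase and the energies are given in electronic energy, unless something else is named; a barrier is counted from the reactant at its lowest located minimum. The step as a whole comes with a reaction energy in electronic energy between the separate, relaxed molecules of the two sides at ωB97M-V/def2-TZVP//B3LYP-D3(BJ)/def2-SVP in the gas phase that comes to 0.5 kcal/mol. The height of the climb is the next matter. The calculation gives a barrier in electronic energy above the reactant at its lowest located minimum at ωB97M-V/def2-TZVP//B3LYP-D3(BJ)/def2-SVP in the gas phase that comes to 17.7 kcal/mol. The blind forecast of 27.0 kcal/mol for the barrier in electronic energy above the reactant at its lowest located minimum at ωB97M-V/def2-TZVP//B3LYP-D3(BJ)/def2-SVP in the gas phase came out 9.3 kcal/mol too high.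

The second part of the question concerns the transition state. The bond orders are of Wiberg's kind, in the IAO basis and the charges are IAO charges, at B3LYP-D3(BJ)/def2-SVP. The two reacting bonds at C1 come up for inspection. The optimised structure carries a bond order of 0.50 for O2-C1 at the transition state and a bond order of 0.49 for O4-C1. Counted against the two ends of the path, O2-C1 stands at 51% of its change in bond order, and O4-C1 stands at 51% of its change in bond order. The two forming and breaking bonds have made 51% of their change in bond order on average. The blind forecast that the transition state would be central holds: the transition state is central.

The chain between the oxygens has its own values. On the side of O2 it has a bond order of 1.39 for O2-C7 at the transition state and a bond order of 1.42 for C7-C9. On the side of O4 it has a bond order of 1.44 for C3-O4 and a bond order of 1.29 for C9-C3. As for the course of the change, along the path the bonds change in one stage. For the two bonds at C1, along the path O4-C1 and O2-C1 change together. The same saddle point has a synchronicity of 1.00 at the transition state.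

The charges at the three atoms of the transfer are these. The oxygen that receives C1 has -0.38 e on O2 at the reactant end of the path and -0.35 e on O2 at the transition state. The oxygen on C3 has -0.30 e on O4 at the reactant end of the path and -0.35 e on O4 at the transition state. C1 itself has 0.51 e on C1 at the reactant end of the path and 0.52 e on C1 at the transition state.

The lengths of the two reacting bonds remain. For the forming bond, the optimised structures have O2-C1 at 1.38 Å at the product end of the path and O2-C1 at 1.71 Å at the transition state. The forecast of 1.92 Å for O2-C1 came out 0.21 Å too long. For the breaking bond, the optimised structures have O4-C1 at 1.37 Å at the reactant end of the path and O4-C1 at 1.72 Å at the transition state. The forecast of 1.84 Å for O4-C1 came out 0.12 Å too long, which counts as a hit.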